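You want the bonds that are made and broken, named by their labels, and you can read them off this reaction: `O=c1o[cH:9][cH:5][cH:1][cH:6]1.COC(=O)[C:4]#[C:2]C(F)(F)F>>COC(=O)[C:4]1=[C:2](C(F)(F)F)[C@H:6]2C(=O)O[C@@H:9]1[CH:5]=[CH:1]2`. As drawn, from left to right, this step is a Diels-Alder reaction of a 2-pyrone with an alkyne.

What is the molecule on the left? It is the pyrone, a six-membered ring of five carbons and one oxygen. Going round from the ring oxygen you meet C9, C5, C1 and C6, and then the carbonyl carbon, which closes the ring back to that oxygen. Each of the four labelled carbons bears one hydrogen. And the partner? It is an alkyne whose two ends carry different groups: C4 bears a methyl ester group, C2 a trifluoromethyl group, and neither end bears a hydrogen.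

Which bonds form? Two: C6-C2 and C9-C4. The labels give you the pairing. C6, the ring carbon attached to the carbonyl carbon, bonds to the alkyne carbon with the trifluoromethyl group. C9, the ring carbon attached to the ring oxygen, bonds to the alkyne carbon with the ester group. Which bonds break? None as drawn; the others change their order. C6-C1 drops to a single bond. C5-C9 drops to a single bond as well. C1-C5 rises to a double bond. C2-C4, a triple bond in the alkyne, is a double bond in the product.

What is new in the product? A six-membered carbon ring runs through C6, C2, C4, C9, C5 and C1. C6 and C9 are now bridgeheads, each with its hydrogen, linked through C2 and C4, through C1 and C5, and through the carbonyl carbon and the ring oxygen.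

The geometries come from B3LYP-D3(BJ)/def2-SVP; the barriers, electronic energies in the gas phase, count from the separated molecules. At M06-2X/def2-TZVP this step's barrier is 16.7 kcal/mol, at ωB97M-V/def2-TZVP 16.2 kcal/mol: a move by -0.5 kcal/mol. Of its class 163 steps are computed alike: for them that move has a median of -0.5 kcal/mol, and eight of ten lie between -1.0 kcal/mol and -0.1 kcal/mol: this step lies inside that span. Between M06-2X/def2-TZVP and ωB97M-V/def2-TZVP the class's median move is small, -0.5 kcal/mol: on a next step of this class computed alike it is the allowance that counts: 0.5 kcal/mol around the barrier at M06-2X/def2-TZVP with the median added, as in eight of ten or more of these steps. For this step the sum is 16.2 kcal/mol and the barrier at ωB97M-V/def2-TZVP 16.2 kcal/mol: 0.0 kcal/mol apart, within the allowance; with nothing added the two barriers lie 0.5 kcal/mol apart; this step is one of the 163 steps counted.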